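The forecaster could see the drawn structures, the list of bonds that change, and what was being asked. It could see no geometry, no energy and no bond order from any calculation.

The reaction is `C[CH2:7][C:8](N)=[C:6](O)[OH:4]>>C/[CH:7]=[C:8](/N)[C:6](O)=[O:4].[H][H]`. The reactant `C[CH2:7][C:8](N)=[C:6](O)[OH:4]` carries two hydroxyl groups on C6 and an amino group on C8, and C6 and C8 are drawn with a double bond between them. C7, next to C8, bears a methyl group and the hydrogen H7. O4 on C6 bears the hydrogen H4. Between reactant and products, C7-H7 breaks, O4-H4 breaks, and H4-H7 forms, which gives dihydrogen as a second molecule. In the drawn structures C7-C8 rises to a double bond, C6-C8 drops to a single bond, and C6-O4 rises to a double bond. The six reacting atoms make a ring of six atoms at the transition state.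

The forecaster pictured a cyclic shift of six electrons in which no charges should need to develop. The forecaster reasoned that two bonds to hydrogen would have to loosen a good deal before the bond between the two hydrogens could pay anything back, so that a step of this kind should be costly. It thought that the amino group on C8, the methyl group on C7 and the second hydroxyl group on C6 should each help the newly drawn double bonds and so take something off the barrier. The forecaster concluded that the elimination would remain demanding all the same. For the geometry, it expected C7-H7 to be clearly stretched and the two hydrogens to be close to bonding distance. The forecaster judged that the transition state would be central.

The saddle point and the energies are the RGD1 data set's: electronic energies at B3LYP-D3/TZVP in the gas phase, each side as the set optimised it, each molecule on its own. The set assigned the saddle point to this reaction with a trained classifier and reports no path followed from it at a DFT level. Bond orders (Wiberg, IAO basis) and IAO charges are ours, at B3LYP-D3(BJ)/def2-SVP on the set's geometries.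

At the saddle point the calculation gives H4-H7 at 0.95 Å and C7-H7 at 1.59 Å and O4-H4 at 1.35 Å at the transition state. The bond orders give a second view of the same picture, with H4-H7 with a bond order of 0.48. On the two bonds that break: the bond order of C7-H7 at the transition state, 0.36, and that of O4-H4, 0.37, are about the same. On how far the changes have come: on average the three forming and breaking bonds stand at 55% of their change in bond order at the transition state. The calculation also gives a synchronicity of 0.93 at the transition state. The skeleton takes part as well, showing C7-C8 with a bond order of 1.37 at the transition state, C6-C8 with a bond order of 1.27 and C6-O4 with a bond order of 1.40. As for charge on the two hydrogens, the calculation gives a charge of 0.18 e on H4 and a charge of -0.08 e on H7.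

Now the energies. The calculation gives a barrier above the reactant that comes to 47.6 kcal/mol. The two sides differ by a reaction energy of 4.3 kcal/mol. For the way back the calculation gives a reverse barrier above the separate products that comes to 43.3 kcal/mol.

That leaves the verdicts, item by item. On the character of the saddle point: the blind forecast that the transition state would be central holds: the saddle point is central. On the bond between the two hydrogens: the blind forecast of 0.98 Å for H4-H7 at the transition state came out 0.03 Å too long, which counts as a hit. On the carbon-hydrogen bond: the forecast of 1.48 Å for C7-H7 came out 0.11 Å too short, which counts as a hit. On the height of the climb: the blind forecast of 38.0 kcal/mol for the barrier came out 9.6 kcal/mol too low.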